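Which bonds change in the step `CC(=O)[N-:2][N+:4](C)=[CH2:5].CN(C)[CH:3]=[CH2:9]>>CC(=O)[N:2]1[N:4](C)[CH2:5][C@H:3](N(C)C)[CH2:9]1`, and how does this step stand among the steps of its class?

An acetyl group and a formal negative charge sit on N2 of `[CH2:5]=[N+:4](C)[N-:2]C(C)=O`. Next to N2 stands N4, which bears a methyl group and a formal positive charge and is double-bonded to the methylene carbon C5. In the alkene `[CH2:9]=[CH:3]N(C)C`, a dimethylamino group and one hydrogen sit on C3, and C9 at the other end of the double bond is a methylene carbon. As drawn, from left to right, this step is a 1,3-dipolar cycloaddition of an azomethine imine to an alkene.

Two bonds form. The new bond C5-C3 joins the methylene carbon of the first molecule to the carbon that bears the dimethylamino group. The new bond N2-C9 joins the nitrogen that bears the acetyl group to the methylene carbon of the alkene. C5-N4 drops to a single bond, and C3-C9 drops to a single bond. N2 and N4 carry no formal charge on the product side. The product `CC(=O)[N:2]1[CH2:9][C@@H:3](N(C)C)[CH2:5][N:4]1C` is a five-membered ring of two nitrogen atoms and three carbon atoms. In it, C3 is a stereocentre, drawn as one configuration, with its hydrogen and dimethylamino group outside the ring.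

One set of geometries, optimised at B3LYP-D3(BJ)/def2-SVP, serves both levels; the comparison is of electronic energies in the gas phase; a reaction energy is the difference between the separate, relaxed molecules of the two sides. This step's reaction energy is -39.4 kcal/mol at B3LYP-D3(BJ)/def2-SVP and -42.4 kcal/mol at ωB97M-V/def2-TZVP; that is a shift of -3.0 kcal/mol. For this class (238 counted steps), the median shift is -1.9 kcal/mol and eight of ten fall between -2.9 kcal/mol and -0.7 kcal/mol; this step, one of those counted, lies under that span. As to a further step of the class, take 1.9 kcal/mol off the value at B3LYP-D3(BJ)/def2-SVP, and the result estimates that step's reaction energy at ωB97M-V/def2-TZVP, with a margin of 1.2 kcal/mol (how far that span reaches from its median); the margin is on the shift between the two levels alone, not on how accurate either level is. Applied to this step, the rule turns -39.4 kcal/mol into -41.3 kcal/mol (less 1.9 kcal/mol), against -42.4 kcal/mol at ωB97M-V/def2-TZVP; the difference, 1.1 kcal/mol, is inside the margin; since the margin is the span's longer side, a step beyond the end nearer the median can still lie inside it.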